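What has to be made and broken to turn the one molecule on the left of `[H]/N=[C:1](\[NH2:4])[CH:9](O)[C:5](C)=[CH2:6]>>C[C:5]([CH3:6])=[CH:9]O.N=[C:1]=[NH:4]` into the two on the right?

C6-H4 has to be made, and N4-H4 and C9-C1 have to be broken. In this step a carbon-hydrogen bond forms, a carbon-carbon bond breaks, a hydrogen-nitrogen bond breaks, a carbon-carbon single bond becomes a double bond, a carbon-nitrogen single bond becomes a double bond and a carbon-carbon double bond becomes a single bond; the steps of its class, steps that start from one molecule, taken from two public data sets and computed anew, all share this pattern of bonds between the same elements. Of a structure only the changing bonds, and which of them have an atom in common, decide on membership; 10 non-hydrogen atoms is the largest member's size.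

Start with the reactant, `[H]/N=[C:1](\[NH2:4])[CH:9](O)[C:5](=[CH2:6])C`. C1 is the carbon of an amidine group: it carries a doubly bonded imine nitrogen and N4, an amino nitrogen that bears H4 and a second hydrogen. A single bond joins C1 to C9, which carries a hydroxyl group and one hydrogen and has C5 as its other carbon neighbour. C5 bears a methyl group and is doubly bonded to C6, a methylene end. Between N4 and C6 the chain runs through C1, C9 and C5, and at the saddle point these five atoms and H4 form a ring of six atoms. H4 passes from N4 to C6, and the chain parts at C9-C1. One product is the enol `C[C:5]([CH3:6])=[CH:9]O`: C9-C5 rises to a double bond, C5-C6 drops to a single bond, and C5 now bears two methyl groups, one of them C6 with the former H4 on it. The other is the carbodiimide `N=[C:1]=[NH:4]`: C1-N4 rises to a double bond, C1 now bears two doubly bonded nitrogens, and N4 bears one hydrogen.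

Barriers from the minimum at the reactant end of the path, in electronic energy, in the gas phase, on geometries optimised at B3LYP-D3(BJ)/def2-SVP. At B3LYP/def2-SVP this step's barrier is 52.2 kcal/mol, at B3LYP-D3(BJ)/def2-SVP 51.1 kcal/mol: a move by -1.1 kcal/mol. Its class, 62 steps computed alike, has a median of -0.8 kcal/mol for that change, with eight of ten from -1.5 kcal/mol to -0.2 kcal/mol: this step lies inside that span. What carries over to a next step computed alike is the barrier at B3LYP/def2-SVP plus the class's median, with an allowance of 0.7 kcal/mol, as an estimate of the barrier at B3LYP-D3(BJ)/def2-SVP: it held in eight of ten or more of these steps. If nothing is added, this step's barrier at B3LYP/def2-SVP is 1.1 kcal/mol off the one at B3LYP-D3(BJ)/def2-SVP; with the median added the sum reads 51.4 kcal/mol and misses by 0.3 kcal/mol: within the allowance. This step is one of the 62 steps counted.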